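The question: how high is the barrier of the step `C[CH2:5][OH:3].COC[C:2](c1ccc(F)cc1)=[O:6]>>C[CH:5]=[O:3].COC[C@H:2](c1ccc(F)cc1)[OH:6]` at each of three levels of theory, with the geometries kept from one optimisation?

On the left, C5 carries a methyl group, a further hydrogen, H5 and the oxygen O3, and O3 carries H3. In the other molecule, C2 is doubly bonded to O6 and carries a fluorine-bearing benzene ring and a methoxymethyl group. As drawn, from left to right, this step is an uncatalysed transfer of two hydrogens from an alcohol to a carbonyl group. Two bonds form, H5-C2 and H3-O6, and two break, H5-C5 and O3-H3. C5-O3 gains double-bond character, and C2-O6 drops to a single bond.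

The saddle point and the minima on both sides were optimised at B3LYP-D3(BJ)/def2-SVP. The levels B3LYP-D3(BJ)/def2-TZVP and ωB97X-D/6-311+G(d,p) are single points on those geometries. How high is the saddle point at the geometry's own level, what do the two other levels give, and what happens to the reaction energy?

What follows is electronic energy at B3LYP-D3(BJ)/def2-SVP in the gas phase, with each barrier counted from the separated molecules, wherever nothing else is named. For the geometry's own level, the calculation arrives at a barrier that comes to 19.5 kcal/mol above the separated molecules, in electronic energy at B3LYP-D3(BJ)/def2-SVP in the gas phase. With the basis set changed, the step has a barrier that comes to 24.8 kcal/mol above the separated molecules, in electronic energy at B3LYP-D3(BJ)/def2-TZVP//B3LYP-D3(BJ)/def2-SVP in the gas phase. The third level brings another functional and another basis set, and there the step has a barrier that comes to 27.1 kcal/mol above the separated molecules, in electronic energy at ωB97X-D/6-311+G(d,p)//B3LYP-D3(BJ)/def2-SVP in the gas phase.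

Now the two sides of the equation. The step carries a 3.5 kcal/mol reaction energy between the separate, relaxed molecules of the two sides, in electronic energy at B3LYP-D3(BJ)/def2-SVP in the gas phase. The second level assigns it a 3.6 kcal/mol reaction energy between the separate, relaxed molecules of the two sides, in electronic energy at B3LYP-D3(BJ)/def2-TZVP//B3LYP-D3(BJ)/def2-SVP in the gas phase. The third level assigns it a 2.6 kcal/mol reaction energy between the separate, relaxed molecules of the two sides, in electronic energy at ωB97X-D/6-311+G(d,p)//B3LYP-D3(BJ)/def2-SVP in the gas phase.

What remains is each barrier set against the geometry's own level. From B3LYP-D3(BJ)/def2-SVP to B3LYP-D3(BJ)/def2-TZVP//B3LYP-D3(BJ)/def2-SVP the barrier, counted from the separated molecules, rises by 5.3 kcal/mol; both barriers are in electronic energy in the gas phase. Last comes the third level: from B3LYP-D3(BJ)/def2-SVP to ωB97X-D/6-311+G(d,p)//B3LYP-D3(BJ)/def2-SVP the barrier, counted from the separated molecules, rises by 7.6 kcal/mol; both barriers are in electronic energy in the gas phase.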